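Start where nothing has yet changed, and ask only what the drawings show. One partner is `[H]/N=[C:9]1\C[CH:7]1[OH:8]`: a ring of three carbons in which C9 bears an imine nitrogen and C7 bears a hydroxyl group, O8 holding H8. The other partner is `O=[C:2]=[NH:3]`, with C2 placed between an oxygen and N3. The product is `[H]/N=[C:9](\C[CH:7]=[O:8])[C:2](=O)[NH2:3]`. Comparing the two sides gives the list of what has to happen. C2-C9 forms, N3-H8 forms, C9-C7 breaks and O8-H8 breaks. The small ring is thus opened, C7-O8 rises to a double bond, and C2-N3 drops to a single bond. At the transition state the reacting atoms form a ring of six atoms.

That list tells what changes and is silent on everything a sceptic wants to know. Where do the atoms stand at the start of the stretch in which the bonds change, and what is the energy there? Where on that stretch does the transition state lie? How high is it? Do the four bonds change in one stage or in several? Which of them has come how far at the top?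

Two conventions have to be fixed, or the numbers mean nothing. For the energies: unless something else is named, an energy here is an electronic energy at B3LYP-D3(BJ)/def2-SVP in the gas phase, and a barrier is counted from the complex of the two partners. For the bonds: by bond order is meant the Wiberg bond order in the IAO basis, by charge the IAO charge.

Now the reactant end, with an eye on H8 between O8 and N3 and on the gap from C2 to C9: 1% into the stretch of the path in which the bonds change, the electronic energy at B3LYP-D3(BJ)/def2-SVP in the gas phase stands at 22.2 kcal/mol above the complex of the two partners; C2-C9 is 2.63 Å long (bond order 0.02), N3-H8 is 1.70 Å long (0.12), C9-C7 is 1.54 Å long (0.91), O8-H8 is 0.98 Å long (0.74).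

The next thing to know is the position of the top. According to the calculation, the transition state comes at 38% of the stretch of the path in which the bonds change, and judged by how far the bond changes have come, the transition state is central. What is the height? The path's own summit is a 50.0 kcal/mol barrier in electronic energy above the complex of the two partners at B3LYP-D3(BJ)/def2-SVP in the gas phase. A single functional is one witness only; the second one, on the same geometry, returns a 52.4 kcal/mol barrier in electronic energy above the complex of the two partners at ωB97M-V/def2-TZVP//B3LYP-D3(BJ)/def2-SVP in the gas phase.

How is the work shared among the bonds at that summit? For the hydrogen, at the transition state, N3-H8 and O8-H8 are about equally far along. For the new carbon-carbon bond, at the transition state, C2-C9 is less advanced than N3-H8, and O8-H8 is further along than C2-C9 at the transition state.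

Is there a pause anywhere, a second episode of bond change? Computed bond orders say that along the path the bonds change in one stage.

What remains is to look beyond the summit, on the product side. The things to inspect there are the distance between C9 and C7 in what was the small ring, the carbon-carbon contact from C2, and the place of H8: 73% into the stretch of the path in which the bonds change, the electronic energy at B3LYP-D3(BJ)/def2-SVP in the gas phase stands at 20.6 kcal/mol above the complex of the two partners; C2-C9 is 1.97 Å long (bond order 0.64), N3-H8 is 1.01 Å long (0.83), C9-C7 is 2.05 Å long (0.12), O8-H8 is 1.72 Å long (0.07).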